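`O=C[c:11]1[n:6][cH:9][n:8][o:4]1>>[N+:8]([O-:4])#[CH:9].O=C[C:11]#[N:6]` is the first reaction, `[CH:1]([OH:7])([OH:3])[OH:13]>>[H]/[O+:7]=[C-:1]\[OH:13].[OH2:3]` the second reaction. Which has the higher barrier, the splitting of a formyl oxadiazole ring into a nitrile oxide and a nitrile, or the loss of water from a carbon that bears three hydroxyl groups, and is the gap between them the same in electronic energy and in free energy?

Start with the heterocycle, `O=C[c:11]1[n:6][cH:9][n:8][o:4]1`. It is a five-membered ring made of O4, C11, N6, C9 and N8, in that order round the ring, with N8 joined back to O4. Two nitrogens, one oxygen and two carbons make it an oxadiazole. C11 stands between O4 and N6 and bears an aldehyde group outside the ring. C9 stands between N6 and N8 and bears a hydrogen. The aldehyde carbon and its oxygen carry no label, and nothing happens to them. Two ring bonds are cut. N6-C9 breaks, and C11-O4 breaks. These two bonds share no atom, so the ring comes apart into a fragment of three ring atoms and a fragment of two. O4, N8 and C9 go off as `[N+:8]([O-:4])#[CH:9]`, a nitrile oxide: C9 keeps its hydrogen, C9-N8 is drawn as a triple bond, N8 bears a positive formal charge and O4 a negative one. C11 and N6 go off as `O=C[C:11]#[N:6]`, in which C11-N6 is drawn as a triple bond and C11 still holds the aldehyde group. At the transition state the reacting atoms form a ring of five atoms, the same five that make up the heterocycle. At the end there are two triple bonds, a pair of formal charges, and two molecules where one stood. Read backwards, the drawing is the addition of a nitrile oxide across a cyano group.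

The other starting material, `[CH:1]([OH:7])([OH:3])[OH:13]`, has no ring and no multiple bond. C1 is a saturated carbon with four single bonds: one to H1 and one each to the hydroxyl oxygens O7, O3 and O13. Three bonds are involved in getting water out. C1-H1 breaks, C1-O3 breaks, and O3-H1 forms. O3 leaves with the hydrogen it had and with H1, which gives `[OH2:3]`. Three of the five named atoms, C1, O3 and H1, form a ring at the transition state, and the bonds from C1 to O7 and O13 lie outside it. What stays behind is `[H]/[O+:7]=[C-:1]\[OH:13]`: C1 has two neighbours, O7 and O13, each oxygen keeps its hydrogen, C1-O7 rises to a double bond, and the drawing puts a negative formal charge on C1 and a positive one on O7. C1-O13 is drawn single on both sides of the arrow.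

Set side by side, the two drawings share some features. Each starts from one neutral molecule and each ends with two. In each case one of the two products is drawn with a pair of opposite formal charges. They part in much else. The heterocycle is unsaturated and holds nitrogen; it is cut at a carbon-nitrogen and a carbon-oxygen bond, with every hydrogen staying where it was. The triol is saturated and hands a hydrogen from carbon to oxygen while a carbon-oxygen bond is cut. No new bond forms in the ring cleavage; one forms in the water loss. The ring of changing atoms counts five in one drawing and three in the other.

Reading the two drawings side by side, in the second reaction a hydrogen is among the atoms whose bonds form or break, in the first reaction none is; both start from one molecule and end as more than one. Each barrier is counted from the minimum at the reactant end of the path; all stand at ωB97M-V/def2-TZVP on geometries from B3LYP-D3(BJ)/def2-SVP in the gas phase. Temperature 298.15 K; zero-point and thermal terms from a frequency calculation at B3LYP-D3(BJ)/def2-SVP. The first reaction's barrier in kcal/mol: electronic energy 75.4; with zero-point energy 71.2; enthalpy 72.2; free energy (harmonic, 1 atm) 70.0; free energy (low modes after Grimme, 1 M) 70.1. The second reaction's barrier in kcal/mol: electronic energy 73.1; with zero-point energy 69.0; enthalpy 68.9; free energy (harmonic, 1 atm) 69.0; free energy (low modes after Grimme, 1 M) 69.0. A move of the standard state from 1 atm to 1 M changes neither free-energy barrier: one species goes in and one saddle point comes out in each reaction. What is left of the last step once the standard state is set aside, about +0.1 in the first reaction and about -0.1 kcal/mol in the second, is the low modes' treatment after Grimme.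

For the ring cleavage set against the water loss, the first reaction's barrier is the higher in both: by 2.3 kcal/mol in electronic energy and by 1.1 kcal/mol in free energy (low modes after Grimme, 1 M), a gap narrower by 1.2 kcal/mol. With the heterocycle on one side and the triol on the other, adding zero-point energy moves the first reaction's barrier by -4.2 and the second's by -4.1 kcal/mol: about the same step in both. Counting bonds to hydrogen off the drawings gives two in the oxadiazole aldehyde and four in the triol, and the first reaction has two modes above 2,500 cm-1 in the reactant and two at the saddle point; the second has four and three; in both the first count equals the number of bonds to hydrogen atoms. C1-H1 breaks and O3-H1 forms where water leaves, and in the calculation the modes above 2,500 cm-1 move the first reaction's barrier by +0.2 and the second's by -5.0 kcal/mol: the second reaction's part is the lower by 5.2 kcal/mol; all other modes together move the first's by -4.4 and the second's by +0.9 kcal/mol. Looking beyond the heterocycle and the triol, in 78 of 100 pairs of this kind the zero-point step is the lower where a hydrogen is among the atoms whose bonds form or break; in this pair the two steps are about the same. Placed among other five-membered cleavages of a single molecule, the first reaction's zero-point step, -4.2 kcal/mol, lies between the first and the last tenth of the 206 reactions from one molecule with no hydrogen among the atoms whose bonds form or break, whose changing bonds close a ring of five: median -2.5, first and last tenth -4.4 and -0.4 kcal/mol. For the hydrogen that goes from C1 to O3, the second reaction's zero-point step, -4.1 kcal/mol, lies between the first and the last tenth of the 345 reactions from one molecule, where a hydrogen goes from carbon to oxygen: median -4.1, first and last tenth -5.2 and -2.9 kcal/mol.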